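`Br/[CH:3]=[CH:8]/[CH:9]=[CH2:4].C[C:6](C(=O)C(F)(F)F)=[CH2:5]`

We start with the ring in which the bonds change: at the saddle point the reacting atoms C3, C8, C9, C4, C6 and C5 form a ring of six, and the whole step, as we write it on the board, is `Br/[CH:3]=[CH:8]/[CH:9]=[CH2:4].C[C:6](C(=O)C(F)(F)F)=[CH2:5]>>C[C@:6]1(C(=O)C(F)(F)F)[CH2:4][CH:9]=[CH:8][C@H:3](Br)[CH2:5]1`. As drawn, from left to right, this step is a Diels-Alder reaction. Let us read the drawing slowly. On one side we have a chain of four carbons, C3, C8, C9 and C4, with bromine on C3 and a methylene end at C4. On the other side we have C6, which carries a methyl group and a trifluoroacetyl group and is doubly bonded to the methylene carbon C5. Between the two molecules, two new bonds form: C4-C6 and C3-C5. Within the chain, C4-C9 and C8-C3 each drop to a single bond, and C9-C8 rises to a double bond. C6-C5 drops to a single bond as well. The saddle point has the exo shape, with trifluoroacetyl as the reference group, and it is s-cis at the carbonyl group on C6. We take its geometry, and that of the minima on both sides, from an optimisation at B3LYP-D3(BJ)/def2-SVP; every other level on our board is a single point on those geometries. Two questions stand open. How high is the barrier at each level? And how far does the number differ from level to level while the structures stay as they are?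

For the energies, one convention: unless the sentence names something else, read every energy as electronic energy at B3LYP-D3(BJ)/def2-SVP in the gas phase and every barrier as measured from the separated molecules. We begin with the level of the geometries, where the calculation gives a barrier that comes to 10.4 kcal/mol in electronic energy above the separated molecules at B3LYP-D3(BJ)/def2-SVP in the gas phase. The whole step comes with a reaction energy of -44.4 kcal/mol in electronic energy between the separate, relaxed molecules of the two sides at B3LYP-D3(BJ)/def2-SVP in the gas phase.

What do the other functionals on our list give? We take them one after another, and the basis set stays as it is for these. The next line on the board holds a barrier that comes to 21.8 kcal/mol in electronic energy above the separated molecules at B3LYP/def2-SVP//B3LYP-D3(BJ)/def2-SVP in the gas phase, and beside it stands a reaction energy of -33.5 kcal/mol in electronic energy between the separate, relaxed molecules of the two sides at B3LYP/def2-SVP//B3LYP-D3(BJ)/def2-SVP in the gas phase. Set against B3LYP-D3(BJ)/def2-SVP, B3LYP/def2-SVP//B3LYP-D3(BJ)/def2-SVP raises the barrier, counted from the separated molecules, by 11.4 kcal/mol; both barriers are in electronic energy in the gas phase. We turn to another functional, and on those same geometries we write a barrier that comes to 8.9 kcal/mol in electronic energy above the separated molecules at PBE0-D3(BJ)/def2-SVP//B3LYP-D3(BJ)/def2-SVP in the gas phase, with a reaction energy of -53.7 kcal/mol in electronic energy between the separate, relaxed molecules of the two sides at PBE0-D3(BJ)/def2-SVP//B3LYP-D3(BJ)/def2-SVP in the gas phase. Set against B3LYP-D3(BJ)/def2-SVP, PBE0-D3(BJ)/def2-SVP//B3LYP-D3(BJ)/def2-SVP lowers the barrier, counted from the separated molecules, by 1.5 kcal/mol; both barriers are in electronic energy in the gas phase. The third entry in this group brings a barrier that comes to 14.7 kcal/mol in electronic energy above the separated molecules at ωB97X-D/def2-SVP//B3LYP-D3(BJ)/def2-SVP in the gas phase, and beside it we write a reaction energy of -51.6 kcal/mol in electronic energy between the separate, relaxed molecules of the two sides at ωB97X-D/def2-SVP//B3LYP-D3(BJ)/def2-SVP in the gas phase. Set against B3LYP-D3(BJ)/def2-SVP, ωB97X-D/def2-SVP//B3LYP-D3(BJ)/def2-SVP raises the barrier, counted from the separated molecules, by 4.3 kcal/mol; both barriers are in electronic energy in the gas phase.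

Now we turn to the basis sets, with two lines left to fill. One of them holds a barrier that comes to 9.9 kcal/mol in electronic energy above the separated molecules at B3LYP-D3(BJ)/6-31G(d)//B3LYP-D3(BJ)/def2-SVP in the gas phase, with a reaction energy of -44.9 kcal/mol in electronic energy between the separate, relaxed molecules of the two sides at B3LYP-D3(BJ)/6-31G(d)//B3LYP-D3(BJ)/def2-SVP in the gas phase. Set against B3LYP-D3(BJ)/def2-SVP, B3LYP-D3(BJ)/6-31G(d)//B3LYP-D3(BJ)/def2-SVP moves the barrier, counted from the separated molecules, by 0.5 kcal/mol: the two values count as about the same; both barriers are in electronic energy in the gas phase. The remaining line carries a barrier that comes to 15.0 kcal/mol in electronic energy above the separated molecules at B3LYP-D3(BJ)/def2-TZVP//B3LYP-D3(BJ)/def2-SVP in the gas phase, and beside it stands a reaction energy of -36.1 kcal/mol in electronic energy between the separate, relaxed molecules of the two sides at B3LYP-D3(BJ)/def2-TZVP//B3LYP-D3(BJ)/def2-SVP in the gas phase. Set against B3LYP-D3(BJ)/def2-SVP, B3LYP-D3(BJ)/def2-TZVP//B3LYP-D3(BJ)/def2-SVP raises the barrier, counted from the separated molecules, by 4.6 kcal/mol; both barriers are in electronic energy in the gas phase. Outside that comparison, for steps of this kind the more reliable ωB97M-V/def2-TZVP puts the reaction energy about 10 kcal/mol lower than B3LYP-D3(BJ)/def2-TZVP does, which would make it about -46 kcal/mol for this step. ωB97M-V/def2-TZVP also gives this step a barrier of 17.8 kcal/mol.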